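How high is the barrier of this step, and which number do I quote for it?

Start with the drawing: `FC(F)(F)/[CH:8]=[CH:3]/[CH:5]=[CH2:6].CO/[CH:7]=[CH:1]/C#N>>CO[C@H:7]1[C@H:8](C(F)(F)F)[CH:3]=[CH:5][CH2:6][C@@H:1]1C#N`. A trifluoromethyl group sits on C8, at one end of the four-carbon chain C8, C3, C5, C6, and the other end, C6, is a bare methylene end. In the second molecule a methoxy group sits on C7 and a cyano group on C1, and these two carbons share the double bond. Two bonds form: C6-C1 and C8-C7. They close a six-membered ring. C5-C3 rises to a double bond, and C6-C5 drops to a single bond. C3-C8 and C1-C7 each drop to a single bond too.

As drawn, from left to right, this step is a Diels-Alder reaction.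

From the structures alone, a forecaster made two guesses. The forecaster reasoned that the trifluoromethyl group at C8 would draw electron density from the diene and lower its nucleophilicity. The forecaster reasoned that the push-pull pairing of methoxy and cyano groups would leave the dienophile only modestly electrophilic. It concluded that polar acceleration would be weak and that the step should behave like an ordinary thermal reaction of unactivated partners. The forecaster judged that turning two pi bonds into two sigma bonds in the new ring should be strongly exothermic.

Now we need an energy scale. The setting, unless another is named: electronic energy, ωB97M-V/def2-TZVP//B3LYP-D3(BJ)/def2-SVP, the gas phase, with a barrier measured from the separated molecules. The transition state computed for this step is the endo one; the exo one lies lower in energy.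

The calculation gives a barrier of 24.8 kcal/mol in electronic energy above the separated molecules at ωB97M-V/def2-TZVP//B3LYP-D3(BJ)/def2-SVP in the gas phase. The blind forecast of 25.0 kcal/mol for the barrier in electronic energy above the separated molecules at ωB97M-V/def2-TZVP//B3LYP-D3(BJ)/def2-SVP in the gas phase came out 0.2 kcal/mol too high, which counts as a hit.

That is one number for the saddle point, and you can quote others. Counting zero-point energy, the same saddle point has a barrier of 26.0 kcal/mol in electronic energy with zero-point energy above the separated molecules at ωB97M-V/def2-TZVP//B3LYP-D3(BJ)/def2-SVP in the gas phase. Enthalpy gives a barrier of 25.3 kcal/mol in enthalpy above the separated molecules at ωB97M-V/def2-TZVP//B3LYP-D3(BJ)/def2-SVP in the gas phase. The harmonic free energy comes to a barrier of 39.6 kcal/mol in free energy (harmonic, 1 atm) above the separated molecules at ωB97M-V/def2-TZVP//B3LYP-D3(BJ)/def2-SVP in the gas phase.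

The treatment of low modes after Grimme places each vibration's entropy between that of a harmonic oscillator and that of a free rotor, the softer the vibration the closer to the rotor, while zero-point energy and enthalpy stay harmonic. With that treatment the climb is a barrier of 40.3 kcal/mol in free energy (low modes after Grimme, 1 atm) above the separated molecules at ωB97M-V/def2-TZVP//B3LYP-D3(BJ)/def2-SVP in the gas phase.

The standard state is the next choice. Moving to it, the harmonic treatment gives a barrier of 37.7 kcal/mol in free energy (harmonic, 1 M) above the separated molecules at ωB97M-V/def2-TZVP//B3LYP-D3(BJ)/def2-SVP in the gas phase. The Grimme treatment at that same state gives a barrier of 38.4 kcal/mol in free energy (low modes after Grimme, 1 M) above the separated molecules at ωB97M-V/def2-TZVP//B3LYP-D3(BJ)/def2-SVP in the gas phase.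

All of these count from the separated molecules. The two partners also form a complex, a minimum of its own to count from. Counting from that complex gives a barrier of 26.3 kcal/mol in electronic energy above the complex of the two partners at ωB97M-V/def2-TZVP//B3LYP-D3(BJ)/def2-SVP in the gas phase. In free energy, that same zero gives a barrier of 30.8 kcal/mol in free energy (harmonic, 1 M) above the complex of the two partners at ωB97M-V/def2-TZVP//B3LYP-D3(BJ)/def2-SVP in the gas phase.

That leaves the place where the step leads. Turning to that end of the path, the blind forecast of -33.0 kcal/mol for the reaction energy in electronic energy between the separate, relaxed molecules of the two sides at ωB97M-V/def2-TZVP//B3LYP-D3(BJ)/def2-SVP in the gas phase came out 8.0 kcal/mol too high. The step shows a -41.0 kcal/mol reaction energy in electronic energy between the separate, relaxed molecules of the two sides at ωB97M-V/def2-TZVP//B3LYP-D3(BJ)/def2-SVP in the gas phase. The path shows a -37.0 kcal/mol reaction energy in electronic energy between the minima at the two ends of the path at ωB97M-V/def2-TZVP//B3LYP-D3(BJ)/def2-SVP in the gas phase. The same path shows a -32.5 kcal/mol reaction energy in electronic energy between the minima at the two ends of the path at B3LYP-D3(BJ)/def2-SVP in the gas phase.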